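In `CC(=O)N(C)[C:9]1=[CH:2][CH:5]=[CH:3][CH2:4][S:8]1>>CC(=O)N(C)[C:9](/[CH:2]=[CH:5]\[CH:3]=[CH2:4])=[S:8]` one bond has to break, S8-C4, and no bond forms between atoms that were apart. As drawn, from left to right, this step is a six-electron ring opening of a 2H-thiopyran, in which the bond from sulfur to the saturated ring carbon breaks, to an open-chain thiocarbonyl compound with a cis middle double bond.

In the reactant S8 links C4 and C9 within a ring of six atoms. C4 is the saturated methylene carbon and bears two hydrogens. The ring holds double bonds at C2-C9 and C3-C5, joined by the single bond C5-C2. C2, C5 and C3 each carry one hydrogen. C9 carries, besides S8 and C2, a nitrogen that bears a methyl group and an acetyl group.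

With S8-C4 broken, the product is an open chain. S8-C9 rises to a double bond, which makes S8 a terminal thiocarbonyl sulfur on C9. C2-C9 drops to a single bond, and C5-C2 rises to a double bond, cis as drawn. C3-C5 drops to a single bond, and C4-C3 rises to a double bond, which leaves C4 as a methylene end.

Barriers from the reactant at its lowest located minimum, in electronic energy, in the gas phase, on geometries optimised at B3LYP-D3(BJ)/def2-SVP. This step's barrier reads 26.2 kcal/mol at B3LYP-D3(BJ)/def2-SVP and 33.1 kcal/mol at ωB97M-V/def2-TZVP, a move by +6.9 kcal/mol. In its class 290 steps are computed alike, median move +8.0 kcal/mol; eight of ten moves range from +7.2 kcal/mol to +8.5 kcal/mol: this step lies under the lower end of that span. The barrier at ωB97M-V/def2-TZVP of a next step computed alike is estimated by its barrier at B3LYP-D3(BJ)/def2-SVP with the class's median added, give or take 0.8 kcal/mol: for eight of ten or more of the counted steps the allowance was enough. With nothing added this step's barriers at B3LYP-D3(BJ)/def2-SVP and at ωB97M-V/def2-TZVP lie 6.9 kcal/mol apart; once the median is added the distance is 1.1 kcal/mol (the sum: 34.2 kcal/mol): outside the allowance. This step is itself among the 290 steps counted.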